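Student: For `CC(N[CH:3]([OH:4])[CH3:5])[C:2](C)=[O:9]>>CC(N[CH:3]=[O:4])[C:2](C)([OH:9])[CH3:5]`, which bonds change, and how far does the barrier depend on the kind of calculation used?

Tutor: Two bonds have to be made, C5-C2 and O9-H4, and two have to be broken, C3-C5 and O4-H4. This step is classed by the bonds that change in it: a carbon-carbon bond forms, a hydrogen-oxygen bond forms, a carbon-carbon bond breaks, a hydrogen-oxygen bond breaks, a carbon-oxygen single bond becomes a double bond and a carbon-oxygen double bond becomes a single bond; the other members are steps that start from one molecule, taken from two public data sets and computed anew, that share this pattern. For the class it counts which bonds change and which of them share an atom, nothing else in the molecule; no member has more than 10 non-hydrogen atoms. Now take the reactant, `C[C:2](=[O:9])C(C)N[CH:3]([CH3:5])[OH:4]`, a secondary amine whose nitrogen links two carbons. One of them is C3, which carries one hydrogen, the methyl carbon C5 and the hydroxyl oxygen O4 with its hydrogen H4. The other carries one hydrogen and one methyl group and is joined to the ketone carbon C2. C2 bears a methyl group of its own and the carbonyl oxygen O9. C3-O4 rises to a double bond, and C2-O9 drops to a single bond. At the saddle point the reacting atoms form a ring of six atoms. The product, `CC(N[CH:3]=[O:4])[C:2](C)([CH3:5])[OH:9]`, is new in two places: C3 now bears its hydrogen, the nitrogen and the double-bonded O4, which makes a formamide group, and C2 is a tertiary alcohol carbon with two methyl groups and the hydroxyl group O9-H4.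

Gas phase, electronic energies, barriers from the minimum at the reactant end of the path; the geometries come from B3LYP-D3(BJ)/def2-SVP. Between B3LYP/def2-SVP and B3LYP-D3(BJ)/def2-SVP this step's barrier moves by -2.3 kcal/mol: from 62.0 kcal/mol to 59.7 kcal/mol. The 178 steps of its class computed alike show -0.9 kcal/mol in the median for that change, eight of ten between -1.9 kcal/mol and 0.0 kcal/mol: this step lies under the lower end of that span. The class moves by -0.9 kcal/mol in the median, by less than its allowance; on a single step the median may help or not; for a next step of this class computed alike, add the class's median to its barrier at B3LYP/def2-SVP and allow 1.0 kcal/mol either way for the barrier at B3LYP-D3(BJ)/def2-SVP: the sum lay that near in eight of ten or more of the steps counted. If nothing is added, this step's barrier at B3LYP/def2-SVP is 2.3 kcal/mol off the one at B3LYP-D3(BJ)/def2-SVP; once the median is added the distance is 1.4 kcal/mol (the sum: 61.1 kcal/mol): outside the allowance. The 178 steps counted include this step.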